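The question: which bonds change in `Fc1cc(F)cc([S@:5]([CH2:4][CH:3]=[CH2:6])=[O:7])c1>>Fc1cc(F)cc([S:5][O:7][CH2:6][CH:3]=[CH2:4])c1`, and where does the barrier of this step stand among the steps of its class? The bond to be made is C6-O7 and the bond to be broken is C4-S5. As drawn, from left to right, this step is a [2,3]-sigmatropic rearrangement of an allylic sulfoxide or selenoxide (the Mislow-Evans type).

The reactant is a sulfoxide whose sulfur, S5, carries three groups: the oxygen O7, an allyl chain attached through C4, and a phenyl ring with a fluorine on each of its two meta positions. S5 is drawn as a stereocentre with one defined configuration. The allyl chain has no substituents: C4 is a methylene carbon bonded to S5, C3 bears one hydrogen, and C6 is the methylene end of the double bond between C3 and C6. O7 is drawn with a double bond to S5 and has no other partner. In the reactant, O7 and C6 are linked through S5, C4 and C3. Neither fluorine stands on a reacting atom, and the bond from S5 to the phenyl ring is the same on both sides of the arrow. In the same step, C3-C4 rises to a double bond and C6-C3 drops to a single bond, so the allyl chain ends up attached by its other end. The product is a sulfenate ester. O7 now bears S5 and C6 through single bonds, C4 is the new methylene end of the double bond, and S5 is drawn with two groups and a plain sulfur centre.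

Barriers from the reactant at its lowest located minimum, in electronic energy, in the gas phase, on geometries optimised at B3LYP-D3(BJ)/def2-SVP. 12.0 kcal/mol at B3LYP-D3(BJ)/def2-SVP, 17.6 kcal/mol at B3LYP-D3(BJ)/def2-TZVP: this step's barrier moves by +5.6 kcal/mol between the two. In its class, 99 steps computed alike, the same change comes to +5.9 kcal/mol in the median and to between +2.4 kcal/mol and +7.2 kcal/mol in eight of ten: this step lies inside that span. The barrier at B3LYP-D3(BJ)/def2-SVP with the class's median added came within 3.5 kcal/mol of the barrier at B3LYP-D3(BJ)/def2-TZVP in eight of ten or more of these steps: allow for as much on a next step of the class. For this step the sum is 17.9 kcal/mol and the barrier at B3LYP-D3(BJ)/def2-TZVP 17.6 kcal/mol: 0.3 kcal/mol apart, within the allowance; with nothing added the two barriers lie 5.6 kcal/mol apart; this step is itself among the 99 steps counted.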